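Question: how high is the barrier for the ring-forming addition of `C=C/C=C/C#N` to `CC(=O)/C=C/Cl`, and how does the number differ between the levels of theory applied to it?

Answer. Start from the drawn structures, `N#C/[CH:8]=[CH:1]/[CH:6]=[CH2:4].CC(=O)/[CH:9]=[CH:3]/Cl>>CC(=O)[C@@H:9]1[CH2:4][CH:6]=[CH:1][C@@H:8](C#N)[C@H:3]1Cl`. In the diene the cyano group sits on C8, at one end of the four-carbon chain C8, C1, C6, C4; the other end, C4, is an unsubstituted methylene group. In the second molecule the acetyl group sits on C9 and the chlorine atom on C3, on opposite sides of the double bond. Two bonds form: C4-C9 forms between the methylene end and the acetyl-bearing carbon, and C8-C3 forms between the cyano-bearing carbon and the chlorine-bearing carbon. Within the diene, C4-C6 drops to a single bond, C1-C8 drops to a single bond, and C6-C1 rises to a double bond. C9-C3 drops to a single bond. The product `CC(=O)[C@@H]1CC=C[C@@H](C#N)[C@H]1Cl` is a cyclohexene that carries the acetyl group, the chlorine atom and the cyano group on three neighbouring ring carbons.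

At the saddle point the reacting atoms form a ring of six atoms, with the diene s-cis and the approach exo. This saddle point and the minima on both sides were optimised at B3LYP-D3(BJ)/def2-SVP; every other level is a single point on those geometries.

What does the climb cost, and what does the reaction return? A convention comes before any energy: what follows is electronic energy at B3LYP-D3(BJ)/def2-SVP in the gas phase wherever nothing else is named, with each barrier counted from the separated molecules. For the climb, the optimised structures yield a barrier of 12.6 kcal/mol in electronic energy above the separated molecules at B3LYP-D3(BJ)/def2-SVP in the gas phase. The return is a reaction energy of -40.3 kcal/mol in electronic energy between the separate, relaxed molecules of the two sides at B3LYP-D3(BJ)/def2-SVP in the gas phase.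

What does the level without the correction term say? The single points there give a barrier of 24.7 kcal/mol in electronic energy above the separated molecules at B3LYP/def2-SVP//B3LYP-D3(BJ)/def2-SVP in the gas phase. As for the shift, in electronic energy in the gas phase, the change from B3LYP-D3(BJ)/def2-SVP to B3LYP/def2-SVP//B3LYP-D3(BJ)/def2-SVP raises the barrier, counted from the separated molecules, by 12.1 kcal/mol. Across the whole step this level has a reaction energy of -29.5 kcal/mol in electronic energy between the separate, relaxed molecules of the two sides at B3LYP/def2-SVP//B3LYP-D3(BJ)/def2-SVP in the gas phase.

What remains is the third level. Its single points yield a barrier of 13.7 kcal/mol in electronic energy above the separated molecules at PBE0-D3(BJ)/def2-TZVP//B3LYP-D3(BJ)/def2-SVP in the gas phase, and beside it stands a reaction energy of -43.6 kcal/mol in electronic energy between the separate, relaxed molecules of the two sides at PBE0-D3(BJ)/def2-TZVP//B3LYP-D3(BJ)/def2-SVP in the gas phase. Against the geometry's own level, in electronic energy in the gas phase, the change from B3LYP-D3(BJ)/def2-SVP to PBE0-D3(BJ)/def2-TZVP//B3LYP-D3(BJ)/def2-SVP raises the barrier, counted from the separated molecules, by 1.1 kcal/mol.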